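`Fc1ccc([C:1]#[N+:4][O-:7])cc1.CCO[C:8]#[CH:6]>>CCO[c:8]1[c:1](-c2ccc(F)cc2)[n:4][o:7][cH:6]1`

`CC(C)[C:1]#[N+:4][O-:7].CCO[C:8]#[CH:6]>>CCO[c:8]1[c:1](C(C)C)[n:4][o:7][cH:6]1`

Each of the two reactions drawn here, read from left to right, is a 1,3-dipolar cycloaddition of a nitrile oxide to an alkyne.

A single group separates the two structures: the substituent on C1 of the nitrile oxide, a 4-fluorophenyl ring in the 4-fluorophenyl member and an isopropyl group in the isopropyl member. In each member the dipole is the chain C1-N4-O7, with a triple bond C1-N4, a formal positive charge on N4 and a formal negative charge on O7. The partner is the same alkyne in both members: C8 carries an ethoxy group through its oxygen, C6 carries a hydrogen, and C8-C6 is the triple bond. Two bonds form in each reaction, C1-C8 and O7-C6, and no bond breaks outright in the drawing. C1-N4 and C8-C6 each end as a double bond of the new ring. The changed group sits directly on C1, an atom of the new bond C1-C8. It is attached there through a ring carbon in the 4-fluorophenyl member, with the fluorine on the ring position opposite, and through its central carbon in the isopropyl member. Each product is an isoxazole, a five-membered ring running O7, N4, C1, C8, C6, which keeps the ethoxy group on C8 and the hydrogen on C6 beside the changed group on C1.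

A barrier means, for both members, the height above the separated molecules; two barriers that lie 1.0 kcal/mol or less apart count as too close to call; the numbers compared are electronic energies in the gas phase; the geometries come from B3LYP-D3(BJ)/def2-SVP for both levels.

At B3LYP-D3(BJ)/def2-SVP the barrier is 11.4 kcal/mol for the 4-fluorophenyl member and 10.0 kcal/mol for the isopropyl member: the isopropyl member has the lower barrier, by 1.4 kcal/mol.

For the 4-fluorophenyl member the barrier at B3LYP-D3(BJ)/def2-TZVP is 14.4 kcal/mol, for the isopropyl member it is 13.3 kcal/mol: the two lie 1.1 kcal/mol apart, and the isopropyl member has the lower barrier.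

Between B3LYP-D3(BJ)/def2-SVP and B3LYP-D3(BJ)/def2-TZVP the two barriers move by +3.0 kcal/mol (the 4-fluorophenyl member) and +3.3 kcal/mol (the isopropyl member): the gap (the isopropyl member's barrier less the 4-fluorophenyl member's) goes from -1.4 kcal/mol to -1.1 kcal/mol and so moves by 0.3 kcal/mol.

For the 342 pairs counted in this class, which 234 reactions make up, barriers move by 2.6 kcal/mol in the median, gaps by 0.3 kcal/mol, each taken without its sign; in eight of ten pairs the gap moves by 0.8 kcal/mol at most; of the 180 pairs with a called gap at B3LYP-D3(BJ)/def2-SVP the order is the same at B3LYP-D3(BJ)/def2-TZVP for 157, the other way round for none and too close to call for 23; this pair is among those counted.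

If a further pair of this class is in question, the gap at B3LYP-D3(BJ)/def2-SVP stands for the gap at B3LYP-D3(BJ)/def2-TZVP, give or take 0.8 kcal/mol in eight cases of ten; a barrier by itself moves by 2.6 kcal/mol in the median, at least twice as far as a gap (0.3 kcal/mol); these numbers are on the change of level alone, not on how true either level is.

Worked on this pair: a move of 0.3 kcal/mol, within the allowance of 0.8 kcal/mol; the pair's order holds: the isopropyl member has the lower barrier at B3LYP-D3(BJ)/def2-SVP and at B3LYP-D3(BJ)/def2-TZVP.

How often such an estimate holds was counted on some computed cases of the class; for further cases it may hold less often.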